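Notes on one step, for later use. The forecaster could see the drawn structures, the bonds that change, the level, the medium and the question asked. It could see no number from the calculation: no energy, no length, no bond order. The useful thing is to start where it started, with the drawing.

The step as drawn: `c1cc([C:10]2=[CH:2][C:9](=[O:4])[C:7](=[O:3])[O:5]2)ccc1C1OCCO1>>c1cc([C:10]([CH:2]=[C:9]=[O:4])=[O:5])ccc1C1OCCO1.[C-:7]#[O+:3]`.

The step drawn here, read from left to right, is a loss of carbon monoxide from a furan-2,3-dione to an alpha-oxoketene.

Reading the drawing: the ring has five atoms, O5, C7, C9, C2 and C10. C7 sits between O5 and C9 and carries O3 as a carbonyl oxygen. C9 carries O4, also as a carbonyl oxygen. C2 holds the one ring hydrogen and is double-bonded to C10. C10 carries the aryl ring, and that ring bears a cyclic acetal at its para position. The two bonds that break are O5-C7 and C7-C9, and both sit on C7. With both gone, C7 leaves with O3 as carbon monoxide. The remaining fragment opens into a chain. In it, O5-C10 rises to a double bond, C2-C10 drops to a single bond and C9-C2 rises to a double bond. C10 ends up as a ketone carbon holding the aryl ring, and C2, C9 and O4 make up the ketene. No new bond forms between atoms that were apart.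

Now for what the forecaster made of this. The forecaster reasoned that both ring bonds at C7 would break in one motion. It expected the step to be pulled along by two very stable fragments, a triply bonded diatomic and a conjugated ketene, but it was mistaken about the ketene, since alpha-oxoketenes of this kind are highly reactive. It thought the aryl group and the ketone would each lend conjugation to what forms. The forecaster judged that diones of this kind should lose carbon monoxide on moderate heating, and it guessed a barrier in free energy on that ground. The forecaster argued that O5-C7 would be the weaker bond. It expected that bond to be further along at the transition state, with C7-C9 trailing. It guessed a length for each on this reasoning. It pictured both bonds stretched and the ketene only partly formed, with the leaving carbon monoxide still bent toward the ring. It concluded that the transition state would be central, roughly midway between reactant and products.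

Now the calculation. The search ends at a saddle point with a single imaginary frequency of 258i cm-1. Before any energy, the convention: unless something else is named, an energy here is a free energy (harmonic, 1 atm) at ωB97M-V/def2-TZVP on geometries from B3LYP-D3(BJ)/def2-SVP in the gas phase, and a barrier is counted from the minimum at the reactant end of the path. The climb to that saddle point comes out as a 24.1 kcal/mol barrier in free energy (harmonic, 1 atm) above the minimum at the reactant end of the path at ωB97M-V/def2-TZVP//B3LYP-D3(BJ)/def2-SVP in the gas phase. The blind forecast of 32.0 kcal/mol for the barrier in free energy (harmonic, 1 atm) above the minimum at the reactant end of the path at ωB97M-V/def2-TZVP//B3LYP-D3(BJ)/def2-SVP in the gas phase lies 7.9 kcal/mol over the calculated value. The step as a whole carries a reaction energy in free energy (harmonic, 1 atm) between the minima at the two ends of the path at ωB97M-V/def2-TZVP//B3LYP-D3(BJ)/def2-SVP in the gas phase that comes to 3.8 kcal/mol.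

On to the geometry, starting on the oxygen side of the leaving carbon. The optimised structures have an O5-C7 distance of 1.39 Å at the reactant end of the path, and the saddle point has an O5-C7 distance of 2.07 Å at the transition state. The forecast of 1.95 Å for O5-C7 is 0.12 Å shorter than the calculated value and counts as a hit. Then the carbon side. The computed path has a C7-C9 distance of 1.56 Å at the reactant end of the path and then a C7-C9 distance of 2.08 Å at the transition state. The forecast of 1.75 Å for C7-C9 is 0.33 Å shorter than the calculated value.

A note to self for everything below: the bond orders are of Wiberg's kind, in the IAO basis and the charges are IAO charges, at B3LYP-D3(BJ)/def2-SVP. Around the ring the saddle point has a bond order of 1.55 for O5-C10 at the transition state, a bond order of 1.20 for C2-C10 and a bond order of 1.45 for C9-C2. Out on the two carbonyl groups the structure has a bond order of 2.39 for C7-O3 and a bond order of 1.95 for O4-C9.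

Charges are worth reading in pairs, each atom at the reactant end beside the same atom at the saddle point. On the ring oxygen the calculation pairs a charge of -0.32 e on O5 at the reactant end of the path with a charge of -0.42 e on O5 at the transition state. The carbon that leaves has a charge of 0.47 e on C7 at the reactant end of the path against a charge of 0.27 e on C7 at the transition state. Its ring neighbour shows a charge of 0.29 e on C9 at the reactant end of the path and a charge of 0.43 e on C9 at the transition state.

Back to the imaginary mode and what moves in it. O5-C7 makes up 35% of the stretching of the two breaking bonds in the imaginary mode, and C7-C9 makes up 65% of the stretching of the two breaking bonds in the imaginary mode.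

Last question: how far have the two breaking bonds come? The bond order of O5-C7 at the transition state, 0.25, is smaller than that of C7-C9, 0.35. O5-C7 stands at 76% of its change in bond order at the transition state, and C7-C9 stands at 60% of its change in bond order. The two breaking bonds have made 68% of their change in bond order on average, with a synchronicity of 0.88 at the transition state. The blind forecast that the transition state would be central does not hold: this is a late transition state.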